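`C[C:6](=O)[NH:1]C[C:7](O)=[CH2:9]`

What stays the same in both reactions can be read off the drawings. Each reactant is an amide whose nitrogen N1 is tied through one methylene group to the enol carbon C7, and C7 bears a hydroxyl group and a double bond to the methylene carbon C9. In each product N1, C7 and that linking methylene carbon make a ring of three atoms, and the acyl carbon C6 is bonded to C9. Between the two pictures C6-C9 forms, N1-C7 forms and N1-C6 breaks. The reacting atoms N1, C6, C9 and C7 make a ring of four at the saddle point. The methyl member is `C[C:6](=O)[NH:1]C[C:7](O)=[CH2:9]>>C[C:6](=O)[CH2:9][C@@:7]1(O)C[NH:1]1`, and the hydrogen member is `O=[CH:6][NH:1]C[C:7](O)=[CH2:9]>>O=[CH:6][CH2:9][C:7]1(O)C[NH:1]1`.

What is changed? Only the group on C6, methyl in one case and hydrogen in the other. It sits directly on an atom that takes on one bond and gives up another. What has to be known, then? How high is each barrier? How long are the two bonds at C6 at each saddle point, and how far has each come? Where does the step finish in energy?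

An energy needs its convention stated: unless something else is named, an energy here is an electronic energy at B3LYP-D3/TZVP in the gas phase, and a barrier is counted from the reactant as the data set optimised it on its own. The energies are the RGD1 data set's own, at B3LYP-D3/TZVP; the set assigned each saddle point to its reaction with a trained classifier and reports no path followed from any of them at a DFT level; bond orders and charges are ours, at B3LYP-D3(BJ)/def2-SVP on the data set's geometries. With that fixed, the calculation gives the barriers: from the hydrogen member to the methyl member the barrier in electronic energy at B3LYP-D3/TZVP in the gas phase (above the reactant as the data set optimised it on its own) goes up by 1.5 kcal/mol, from 72.9 kcal/mol to 74.4 kcal/mol.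

Now the saddle points, one bond at a time. The varied group stands on C6. The new bond at that atom is C6-C9, and for it the calculation finds a C6-C9 distance of 1.71 Å at the transition state of the methyl member and a C6-C9 distance of 1.68 Å at the transition state of the hydrogen member. Next come the two bonds at N1, one to C6 and one to C7. In the calculated geometry N1-C6 at the transition state of the methyl member, 1.67 Å, is shorter than N1-C7, 1.87 Å. Turning to the other geometry, N1-C7 at the transition state of the hydrogen member, 1.87 Å, is longer than N1-C6, 1.66 Å.

A distance alone does not tell how far a bond has changed, and a measure is needed: the bond orders are of Wiberg's kind, in the IAO basis, at B3LYP-D3(BJ)/def2-SVP on the data set's geometries. Which bond of the methyl member has come further? By that measure C6-C9 is further along than N1-C6 at the transition state of the methyl member, and N1-C6 and N1-C7 are about equally far along at the transition state of the methyl member. The same question goes to the hydrogen member: at the transition state of the hydrogen member, N1-C6 is less advanced than C6-C9, and N1-C6 and N1-C7 are about equally far along at the transition state of the hydrogen member. Set side by side, the two members are about the same in the N1-C7 distance, the N1-C6 distance, the share of its change in bond order that C6-C9 has made, the share of its change in bond order that N1-C7 has made and the share of its change in bond order that N1-C6 has made, all at the transition state. On the position of the saddle point between the two sides, the calculation finds that the transition state is central in both members.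

One question remains: what does each product cost? According to the calculation, the reaction energy in electronic energy at B3LYP-D3/TZVP in the gas phase (between the molecules of the two sides, each as the data set optimised it on its own) for the hydrogen member, 27.3 kcal/mol, is higher than that for the methyl member, 24.6 kcal/mol.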